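How high is the barrier for the step `CO[B:8](OC)[CH2:5][C:9](c1ccc(Br)cc1)=[O:2]>>CO[B:8](OC)[O:2][C:9](c1ccc(Br)cc1)=[CH2:5]`, and what does its transition state look like?

The forecaster pictured B8 swinging from C5 over to O2, and it thought that the carbonyl double bond would shift to lie between C9 and C5. The step drawn here, read from left to right, is a 1,3-shift of boron from carbon to oxygen in an alpha-boryl ketone. You can read the same change from the drawing alone. On the left, B8 is bonded to C5 and to two methoxy oxygens, and C5 is joined to the carbonyl carbon C9, which also carries the para-bromophenyl ring. On the right, B8 is bonded to O2 and C5 is a methylene end doubly bonded to C9. So B8-O2 forms and B8-C5 breaks, while C5-C9 rises to a double bond and C9-O2 drops to a single bond.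

Now follow the forecaster's reasoning on the barrier. The forecaster reasoned that a boron-oxygen bond would be much stronger than a boron-carbon bond, and it inferred a strong driving force toward the product. Working against this, the two methoxy groups should feed their lone pairs into the empty p orbital of boron. Boron should then be less eager to accept the lone pair of O2, and that would raise the barrier. The aryl ring was thought to help a little by conjugating with the developing double bond. The forecaster weighed these effects and guessed a value for the barrier.

Next it turned to the geometry of the transition state. The forecaster expected B8-C5 to be stretched beyond its normal length. It expected B8-O2 to be fairly advanced, with the lone pair of O2 already engaged on boron. The forecaster concluded that both bonds would be partly made and broken to comparable degrees, and that the transition state would be central.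

Now let us go through the calculation item by item. The saddle point carries a single imaginary frequency of 495i cm-1. B8-C5 makes up 74% of the stretching of the two forming and breaking bonds in the imaginary mode, and B8-O2 makes up 26% of the stretching of the two forming and breaking bonds in the imaginary mode.

Take the bond that has to go. It starts from a B8-C5 distance of 1.60 Å at the reactant end of the path and stands at a B8-C5 distance of 1.90 Å at the transition state. The forecast of 2.00 Å for B8-C5 is 0.10 Å longer than the calculated value and counts as a hit.

Now the bond that has to form. The optimised structure has a B8-O2 distance of 1.58 Å. The forecast of 1.78 Å for B8-O2 is 0.20 Å longer than the calculated value. The path ends with a B8-O2 distance of 1.38 Å at the product end of the path.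

With the geometry in hand, we can turn to the energies. For these, the level is M06-2X/def2-TZVP//B3LYP-D3(BJ)/def2-SVP in the gas phase and the energies are given in electronic energy, unless something else is named; a barrier is counted from the minimum at the reactant end of the path. The whole step comes out with a reaction energy in electronic energy between the minima at the two ends of the path at M06-2X/def2-TZVP//B3LYP-D3(BJ)/def2-SVP in the gas phase that comes to -12.9 kcal/mol. The climb you asked about comes out as a barrier in electronic energy above the minimum at the reactant end of the path at M06-2X/def2-TZVP//B3LYP-D3(BJ)/def2-SVP in the gas phase that comes to 26.0 kcal/mol. The blind forecast of 21.0 kcal/mol for the barrier in electronic energy above the minimum at the reactant end of the path at M06-2X/def2-TZVP//B3LYP-D3(BJ)/def2-SVP in the gas phase lies 5.0 kcal/mol under the calculated value.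

That leaves your second question, the look of the transition state. Here, bond orders are Wiberg bond orders in the IAO basis and charges are IAO charges, at B3LYP-D3(BJ)/def2-SVP. The two bonds at boron show a bond order of 0.65 for B8-O2 at the transition state and a bond order of 0.50 for B8-C5. The two bonds inside the ketone part show a bond order of 1.31 for C5-C9 and a bond order of 1.28 for C9-O2. Measured against the two ends of the path, B8-O2 has made 61% of its change in bond order, and B8-C5 has made 47% of its change in bond order. On average the two forming and breaking bonds stand at 54% of their change in bond order. Beside this stands a synchronicity of 0.86 at the transition state. Along the path the bonds change in one stage. The blind forecast that the transition state would be central holds: the transition state is central.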